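Which groups sit on the reacting atoms? In `COC(=O)[N:2]=[N+:9]=[N-:5].COCC[C:7]#[CH:4]>>COCC[c:7]1[n:2](C(=O)OC)[n:9][n:5][cH:4]1`, N2 carries the methoxycarbonyl group, and N9 stands between N2 and N5. On the alkyne, C7 carries the methoxyethyl chain and C4 carries a hydrogen. The new bonds are N2-C7 and N5-C4. The product holds a five-membered ring of three nitrogens and two carbons.

As drawn, from left to right, this step is a 1,3-dipolar cycloaddition of an azide to an alkyne.

What should one look for before any energy is known? The forecaster reasoned that the ester group would lower the azide orbitals. It also thought that this azide would start out somewhat destabilised. The forecaster expected both partners to pay for bending toward the geometry of the ring. It judged the alkyne ordinary and unactivated, with the ether oxygen too distant to matter. The barrier was therefore expected to lie somewhat below that of a simple alkyl azide with an alkyl alkyne. For the whole step, the forecaster reasoned that a carbon-carbon pi bond and a nitrogen-nitrogen pi bond would be traded for two strong sigma bonds and a stabilised ring. That trade was expected to release a great deal of energy.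

How high is the barrier, then? One convention comes first: unless the sentence names something else, read every energy as electronic energy at ωB97M-V/def2-TZVP on geometries from B3LYP-D3(BJ)/def2-SVP in the gas phase and every barrier as measured from the separated molecules. The calculation arrives at a barrier that comes to 19.8 kcal/mol above the separated molecules, in electronic energy at ωB97M-V/def2-TZVP//B3LYP-D3(BJ)/def2-SVP in the gas phase. The blind forecast of 23.0 kcal/mol for the barrier in electronic energy above the separated molecules at ωB97M-V/def2-TZVP//B3LYP-D3(BJ)/def2-SVP in the gas phase turned out 3.2 kcal/mol too high.

Does the kind of energy change that number? Zero-point energy is the energy that a molecule keeps in its vibrations even at absolute zero. With that term included, the saddle point stands at a barrier that comes to 20.5 kcal/mol above the separated molecules, in electronic energy with zero-point energy at ωB97M-V/def2-TZVP//B3LYP-D3(BJ)/def2-SVP in the gas phase. Enthalpy comes next, with a barrier that comes to 20.1 kcal/mol above the separated molecules, in enthalpy at ωB97M-V/def2-TZVP//B3LYP-D3(BJ)/def2-SVP in the gas phase. Free energy brings a barrier that comes to 32.5 kcal/mol above the separated molecules, in free energy (harmonic, 1 atm) at ωB97M-V/def2-TZVP//B3LYP-D3(BJ)/def2-SVP in the gas phase. The treatment of the low modes is a further choice, and it leads to a barrier that comes to 33.7 kcal/mol above the separated molecules, in free energy (low modes after Grimme, 1 atm) at ωB97M-V/def2-TZVP//B3LYP-D3(BJ)/def2-SVP in the gas phase. The standard state is another choice, and changing it leads to a barrier that comes to 30.6 kcal/mol above the separated molecules, in free energy (harmonic, 1 M) at ωB97M-V/def2-TZVP//B3LYP-D3(BJ)/def2-SVP in the gas phase. Applied to the Grimme treatment, the same change leads to a barrier that comes to 31.8 kcal/mol above the separated molecules, in free energy (low modes after Grimme, 1 M) at ωB97M-V/def2-TZVP//B3LYP-D3(BJ)/def2-SVP in the gas phase.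

From where is the count taken? The calculation also has a barrier that comes to 23.8 kcal/mol above the complex of the two partners, in electronic energy at ωB97M-V/def2-TZVP//B3LYP-D3(BJ)/def2-SVP in the gas phase. The same start, taken in free energy, has a barrier that comes to 25.4 kcal/mol above the complex of the two partners, in free energy (harmonic, 1 M) at ωB97M-V/def2-TZVP//B3LYP-D3(BJ)/def2-SVP in the gas phase.

Where does the step lead?

The path yields a reaction energy that comes to -61.9 kcal/mol between the minima at the two ends of the path, in electronic energy at ωB97M-V/def2-TZVP//B3LYP-D3(BJ)/def2-SVP in the gas phase. Its minima also show a reaction energy that comes to -60.5 kcal/mol between the minima at the two ends of the path, in electronic energy at B3LYP-D3(BJ)/def2-SVP in the gas phase. The separated sides show a reaction energy that comes to -66.5 kcal/mol between the separate, relaxed molecules of the two sides, in electronic energy at ωB97M-V/def2-TZVP//B3LYP-D3(BJ)/def2-SVP in the gas phase. The blind forecast of -62.0 kcal/mol for the reaction energy in electronic energy between the separate, relaxed molecules of the two sides at ωB97M-V/def2-TZVP//B3LYP-D3(BJ)/def2-SVP in the gas phase turned out 4.5 kcal/mol too high.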